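I start with the groups on the reacting atoms, as drawn: `C[CH2:4][OH:9].FC(F)(F)[C:1](c1ccccn1)=[O:8]>>C[CH:4]=[O:9].FC(F)(F)[C@H:1](c1ccccn1)[OH:8]`. C4 carries a methyl group, the oxygen O9 and the hydrogen H4. O9 carries H9, so this partner is an alcohol. C1 carries the trifluoromethyl group and a pyridyl ring, joined through the ring carbon next to the ring nitrogen. C1 is also double-bonded to O8. That is the ketone partner. On the right side C4 is double-bonded to O9 and still holds its methyl group. C1 there carries the former H4, and O8 carries the former H9. As drawn, from left to right, this step is an uncatalysed transfer of two hydrogens from an alcohol to a carbonyl group.

Now I count. H4-C1 forms. H9-O8 forms. H4-C4 breaks. O9-H9 breaks. C4-O9 rises to a double bond, and C1-O8 drops to a single bond. Two bonds form and two break. That much is fixed by the drawing.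

What should this cost? The forecaster reasoned that moving a hydride between two carbons with no metal or base would be expensive. It thought the trifluoromethyl group and the pyridyl ring would take some of that cost away. What about the sequence? The forecaster reasoned that H9 would pass easily between the two oxygens. It expected H9-O8 to change before H4-C1. The forecaster judged that a mildly downhill step with a hard hydride shift would have its transition state at the centre of the path. The forecaster expected two stages, proton first and hydride second.

I turn to the calculation. What follows is electronic energy at B3LYP-D3(BJ)/def2-SVP in the gas phase, with each barrier counted from the complex of the two partners, wherever nothing else is named. By bond order is meant the Wiberg bond order in the IAO basis.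

I watch H4 and H9 at a point on the way up. The point at 25% of the stretch of the path in which the bonds change has an electronic energy at B3LYP-D3(BJ)/def2-SVP in the gas phase of 16.9 kcal/mol above the complex of the two partners, with 1.69 Å for H4-C1 (bond order 0.12), 1.53 Å for H9-O8 (0.14), 1.13 Å for H4-C4 (0.80), 0.98 Å for O9-H9 (0.73).

Where does the transition state lie? The transition state comes at 51% of the stretch of the path in which the bonds change. The blind forecast that the transition state would be central holds: early or late is judged here by the bond orders: on average the four forming and breaking bonds have come 49% of their way at the transition state (early under 40%, late over 60%), which makes it central; the place on the way, in per cent of the stretch, is a second measure.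

Do H4-C4 and O9-H9 change together or one after the other? Along the path H4-C4 and O9-H9 change together.

And the two forming bonds, H9-O8 and H4-C1? The blind forecast that H9-O8 would change before H4-C1 along the path stays open: the calculation does not settle it.

Now the shape of the path. The forecast that the path would run in two stages does not hold: the path runs in one stage.

How high is the saddle? The calculation offers a barrier that comes to 31.4 kcal/mol in electronic energy above the complex of the two partners at ωB97M-V/def2-TZVP//B3LYP-D3(BJ)/def2-SVP in the gas phase. Beside it stands a barrier that comes to 27.1 kcal/mol in electronic energy above the complex of the two partners at B3LYP-D3(BJ)/def2-SVP in the gas phase. The blind forecast of 31.0 kcal/mol for the barrier in electronic energy above the complex of the two partners at B3LYP-D3(BJ)/def2-SVP in the gas phase came out 3.9 kcal/mol too high.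

I go on along the path and watch the same four bonds. The point at 99% of the stretch of the path in which the bonds change has an electronic energy at B3LYP-D3(BJ)/def2-SVP in the gas phase of 9.6 kcal/mol above the complex of the two partners, with 1.10 Å for H4-C1 (bond order 0.84), 0.98 Å for H9-O8 (0.75), 1.78 Å for H4-C4 (0.07), 1.64 Å for O9-H9 (0.11). The point at 99% of that stretch is not the path's end: its energy stands 15.3 kcal/mol above the minimum at the product end of the path. The step comes out with a -5.7 kcal/mol reaction energy in electronic energy between the minima at the two ends of the path at B3LYP-D3(BJ)/def2-SVP in the gas phase.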